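`FC(F)(F)[C:7]([CH:3]=[C:5]=[O:9])=[O:6].Cl[C:8]#[CH:10]>>FC(F)(F)[c:7]1[cH:3][c:5](=[O:9])[cH:10][c:8](Cl)[o:6]1`

`FC(F)(F)[C:7]([CH:3]=[C:5]=[O:9])=[O:6].CS[C:8]#[CH:10]>>CS[c:8]1[o:6][c:7](C(F)(F)F)[cH:3][c:5](=[O:9])[cH:10]1`

Read from left to right, both reactions drawn here are of one class: each is a [4+2] cycloaddition of an alpha-oxoketene with an alkyne to a 4H-pyran-4-one.

Same in both: the alpha-oxoketene. Its ketene carbon C5 is double-bonded to O9 and to C3, which carries one hydrogen. C3 is bonded to the ketone carbon C7, and C7 holds the ketone oxygen O6 and a trifluoromethyl group. The partner in each case is a terminal alkyne, C8 triple-bonded to C10, with a hydrogen on C10.

Two bonds form, the same two in both reactions: O6-C8 and C5-C10. No bond breaks as drawn. C7-C3 rises to a double bond, O6-C7 drops to a single bond, and C3-C5 drops to a single bond. C8-C10 is triple in the alkyne and double in the product.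

The one change is the group on C8: a chlorine atom in the chloro member, a methylthio group bonded through sulfur in the methylthio member. It sits directly on an atom that gains a bond, and C10, next to it, gains the other new bond.

Each product is a pyranone, a six-membered ring with one ring oxygen. In it, O9 is the carbonyl oxygen on C5, the trifluoromethyl group remains on C7, and the varied group remains on C8.

At 1.0 kcal/mol or less a gap counts as too close to call; either member's barrier starts from the separated molecules; the level and the medium stay the same throughout: B3LYP-D3(BJ)/def2-SVP, in the gas phase; each structure is optimised at B3LYP-D3(BJ)/def2-SVP, and the harmonic frequencies are computed on it at the same level; the zero-point-corrected energy is the electronic energy plus the zero-point energy of the harmonic vibrations.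

In electronic energy, the chloro member has a barrier of 13.2 kcal/mol and the methylthio member one of 2.1 kcal/mol; between the two lies a gap of 11.1 kcal/mol, the methylthio member being the lower.

In the zero-point-corrected energy the calculation gives 13.8 kcal/mol for the chloro member and 2.8 kcal/mol for the methylthio member, a gap of 11.0 kcal/mol with the methylthio member as the lower.

The chloro member's barrier moves by +0.6 kcal/mol from electronic energy to the zero-point-corrected energy, the methylthio member's by +0.7 kcal/mol; taken as the methylthio member's barrier less the chloro member's, the gap is -11.1 kcal/mol in electronic energy and -11.0 kcal/mol in the zero-point-corrected energy, a move of 0.1 kcal/mol.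

Among 299 counted pairs that 216 reactions of the class form, the sizes of the moves have these medians: 1.0 kcal/mol for a barrier, 0.1 kcal/mol for a gap; for eight of ten gaps the move is 0.2 kcal/mol or less; 196 of the pairs have a gap that is called in electronic energy: in the zero-point-corrected energy the order is kept in 194 of these, turned round in none and too close to call in 2; this pair is one of those counted.

If a further pair of this class is in question, carry the gap over from electronic energy to the zero-point-corrected energy unchanged and allow 0.2 kcal/mol, which covers eight cases of ten; a barrier by itself moves by 1.0 kcal/mol in the median, at least twice as far as a gap (0.1 kcal/mol); how true the harmonic treatment is lies outside these numbers.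

Worked on this pair: a move of 0.1 kcal/mol, within the allowance of 0.2 kcal/mol; the pair's order holds: the methylthio member has the lower barrier in electronic energy and in the zero-point-corrected energy.

How often such an estimate holds was counted on some computed cases of the class; for further cases it may hold less often.

Outside that comparison, on the same geometries, the more reliable ωB97M-V/def2-TZVP gives electronic barriers of 21.2 kcal/mol for the chloro member and 9.8 kcal/mol for the methylthio member.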